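The three-nitrogen chain `C/[N:4]=[N+:7](\C)[N-:2]C(=O)C(F)(F)F` carries a group on every nitrogen. N4 stands at one end of the chain, holds a methyl group and is joined by a double bond to N7. N7 stands in the middle, holds another methyl group and is drawn with a plus sign. N2 stands at the other end, is drawn with a minus sign and holds a trifluoroacetyl group, whose carbonyl carbon is bonded to N2 and to a carbon with three fluorines. The alkene `C/[CH:5]=[CH:1]\C` has C5 and C1 joined by a double bond, and each of these carbons carries one methyl group and one hydrogen.

Which bonds must change when the two molecules meet? N4-C5 forms at one end of the chain and N2-C1 forms at the other. N4-N7 drops to a single bond, and C5-C1 drops to a single bond. A ring of five atoms closes, running N4, N7, N2, C1, C5, and every group named above stays on its atom. The whole change is written `C/[N:4]=[N+:7](\C)[N-:2]C(=O)C(F)(F)F.C/[CH:5]=[CH:1]\C>>C[N:4]1[N:7](C)[N:2](C(=O)C(F)(F)F)[C@H:1](C)[C@@H:5]1C` for the endo path and `C/[N:4]=[N+:7](\C)[N-:2]C(=O)C(F)(F)F.C/[CH:5]=[CH:1]\C>>C[N:4]1[N:7](C)[N:2](C(=O)C(F)(F)F)[C@@H:1](C)[C@H:5]1C` for the exo path.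

The same new bonds appear on both paths, and the paths go by their names, endo and exo. The endo path ends in `C[C@@H:1]1[C@H:5](C)[N:4](C)[N:7](C)[N:2]1C(=O)C(F)(F)F` and the exo path in `C[C@@H:5]1[C@H:1](C)[N:2](C(=O)C(F)(F)F)[N:7](C)[N:4]1C`. The two drawn products are mirror images, and each path gives both enantiomers.

What might separate the two paths? The forecaster reasoned that the alkene brings no conjugating group to reward the endo arrangement. It thought that the trifluoroacetyl group would act on both approaches in the same way. The forecaster pictured both alkene methyl groups close to the methyl group on N7 and to the trifluoroacetyl group on the endo path. In the forecaster's view those close contacts would cost energy. On the exo path the alkene methyl groups should face away from all the groups of the chain, and the small alkene hydrogens should take their place. The forecaster expected that the exo path would have the lower barrier.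

Unless something else is named, an energy here is an electronic energy at ωB97M-V/def2-TZVP on geometries from B3LYP-D3(BJ)/def2-SVP in the gas phase, and a barrier is counted from the separated molecules. On the two barriers, the blind forecast that the exo path would have the lower barrier does not hold: the barrier in electronic energy above the separated molecules at ωB97M-V/def2-TZVP//B3LYP-D3(BJ)/def2-SVP in the gas phase on the exo path, 12.5 kcal/mol, and that on the endo path, 13.4 kcal/mol, are about the same.

How far have the new bonds come at each transition state? To follow them one needs a measure, and by bond order is meant the Wiberg bond order in the IAO basis, at B3LYP-D3(BJ)/def2-SVP. Start with the endo path, where N4-C5 has covered 39% of the way to its product bond order at the endo transition state. The other new bond on this path is N2-C1, and N4-C5 and N2-C1 are about equally far along at the endo transition state. Turning to the exo path and the same bond N4-C5, N4-C5 has covered 44% of the way to its product bond order at the exo transition state.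

How evenly do the two new bonds come along on each path? The synchronicity speaks to that, and the synchronicity at the exo transition state, 0.86, is smaller than that at the endo transition state, 0.96. Across the pair of paths, the two paths are about the same in the mean share of their change in bond order that the two forming bonds have made and the share of its change in bond order that N2-C1 has made, all at the transition state. As for the position on the path, the transition state is early in both paths.

What do the two barriers come to when they are set against each other? The barrier in electronic energy above the separated molecules at ωB97M-V/def2-TZVP//B3LYP-D3(BJ)/def2-SVP in the gas phase of the endo path and that of the exo path lie 0.9 kcal/mol apart, which counts as about the same. The exo path and the endo path lie too close to name a winner.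

Beside these barriers stands a second comparison, in which the barrier in electronic energy above the separated molecules at B3LYP-D3(BJ)/def2-SVP in the gas phase on the exo path, 4.4 kcal/mol, is lower than that on the endo path, 5.8 kcal/mol. For the two ring products, the reaction energy in electronic energy between the separate, relaxed molecules of the two sides at ωB97M-V/def2-TZVP//B3LYP-D3(BJ)/def2-SVP in the gas phase on the exo path, -43.9 kcal/mol, and that on the endo path, -43.9 kcal/mol, are about the same.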